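Groups first, straight off the drawing: `C[CH:3](C)[S:7][S@@:5](C)=[O:1]>>C[C:3](C)=[S:7].C[S:5][OH:1]`. C3 carries two methyl groups and H3, and its remaining bond goes to S7. S7 is bonded to S5, and S5 carries a methyl group and O1, drawn with a double bond. So the hydrogen on C3 and the oxygen on S5 sit at the two ends of a short chain through both sulfurs.

Bonds to keep track of: H3-O1 forms, H3-C3 breaks and S7-S5 breaks. C3-S7 rises to a double bond, and S5-O1 drops to a single bond. H3, C3, S7, S5 and O1 are the reacting atoms, and at the transition state they form a ring of five atoms.

The step drawn here, read from left to right, is a syn elimination of a thiosulfinate over five centres, giving a thiocarbonyl compound and a sulfenic acid.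

A note on terms for later: by bond order is meant the Wiberg bond order in the IAO basis, by charge the IAO charge, at B3LYP-D3(BJ)/def2-SVP.

What should the structures lead one to think? The forecaster reasoned that the two methyl groups on C3 made H3 a weakly held tertiary hydrogen. The forecaster judged O1 a competent internal base. The forecaster reasoned that a long, weak S7-S5 bond should give way with little resistance. A carbon-sulfur double bond should be less rewarding than a carbon-carbon one, which would hold the barrier up. The forecaster expected H3-C3 to be further along than H3-O1 at the transition state, because the hydrogen would be leaving a soft, weak bond to carbon for a much shorter equilibrium distance to oxygen. The forecaster guessed a distance for each of these two bonds as well.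

Now the saddle point. The optimised structure has H3-O1 at 1.24 Å and H3-C3 at 1.36 Å and S7-S5 at 2.61 Å at the transition state. For comparison, the reactant has an H3-C3 distance of 1.11 Å at the reactant end of the path and an S7-S5 distance of 2.22 Å, and the other end of the path has an H3-O1 distance of 0.98 Å at the product end of the path. The blind forecast of 1.32 Å for H3-O1 at the transition state came out 0.08 Å too long, which counts as a hit. The forecast of 1.36 Å for H3-C3 came out exactly right, which counts as a hit. Around the ring the calculation finds an angle H3-C3-S7-S5 of -1° at the transition state.

How far has each bond come? H3-O1 stands at 55% of its change in bond order at the transition state, H3-C3 stands at 52% of its change in bond order, and S7-S5 stands at 47% of its change in bond order. The three forming and breaking bonds have made 51% of their change in bond order on average, and this is a central transition state. The step has a synchronicity of 0.96 at the transition state. On the two bonds to the moving hydrogen, the blind forecast that H3-C3 would be further along than H3-O1 at the transition state does not hold: H3-O1 and H3-C3 are about equally far along at the transition state. Along the path H3-O1 and S7-S5 change together, and along the path the bonds change in one stage. The ring also carries a bond order of 1.33 for C3-S7 at the transition state and a bond order of 1.10 for S5-O1.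

What happens to the charge on the moving hydrogen? The reactant end has a charge of 0.15 e on H3 at the reactant end of the path, and the saddle point has a charge of 0.24 e on H3 at the transition state.

Now the energies. Barriers are counted from the minimum at the reactant end of the path; unless something else is named they are given in electronic energy, in the gas phase, at ωB97M-V/def2-TZVP//B3LYP-D3(BJ)/def2-SVP. The climb to the saddle point is a barrier in electronic energy above the minimum at the reactant end of the path at ωB97M-V/def2-TZVP//B3LYP-D3(BJ)/def2-SVP in the gas phase that comes to 28.3 kcal/mol. The blind forecast of 27.0 kcal/mol for the barrier in electronic energy above the minimum at the reactant end of the path at ωB97M-V/def2-TZVP//B3LYP-D3(BJ)/def2-SVP in the gas phase came out 1.3 kcal/mol too low, which counts as a hit. The far end of the step comes with a reaction energy in electronic energy between the minima at the two ends of the path at ωB97M-V/def2-TZVP//B3LYP-D3(BJ)/def2-SVP in the gas phase that comes to 8.9 kcal/mol.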